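Question: how high is the barrier of `Cc1cc(Cl)c[n:5][c:1]1[N:7]=[N+:3]=[N-:8]>>Cc1cc(Cl)c[n:5]2[c:1]1[n:7][n:3][n:8]2`, and how far does that number depend on the level of theory?

Answer: the structures come first. The azide group is attached through N7 to C1, and C1 is bonded to the ring nitrogen N5. The ring carbon on the other side of C1 carries a methyl group, and the chloro group stands one carbon away from N5. The terminal azide nitrogen is N8. In the drawn product N5-N8 is a new bond, and it closes a five-membered ring of N5, C1, N7, N3 and N8.

The step drawn here, read from left to right, is an azide-tetrazole ring closure.

From the structures one would expect the barrier to reflect mostly the cost of bending the azide and partly breaking its cumulated double bonds. That cost should come before the new nitrogen-nitrogen bond is well developed. The forecaster reasoned that the chloro group would make N5 a slightly poorer nucleophile toward N8 and nudge the barrier up. The methyl group should offset part of this as a mild donor. Converting the cumulated azide into the fused tetrazole ring should release energy. The forecaster argued that the chloro group would reduce the stabilization gained by pulling electron density from N5.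

Energies are given in electronic energy at ωB97M-V/def2-TZVP//B3LYP-D3(BJ)/def2-SVP in the gas phase and a barrier is counted from the reactant at its lowest located minimum, unless something else is named. The calculation gives a barrier that comes to 20.1 kcal/mol in electronic energy above the reactant at its lowest located minimum at ωB97M-V/def2-TZVP//B3LYP-D3(BJ)/def2-SVP in the gas phase. The blind forecast of 23.0 kcal/mol for the barrier in electronic energy above the reactant at its lowest located minimum at ωB97M-V/def2-TZVP//B3LYP-D3(BJ)/def2-SVP in the gas phase lies 2.9 kcal/mol over the calculated value.

What do other levels give for the same saddle point? Keeping the structures of the saddle point and of the minima on both sides as B3LYP-D3(BJ)/def2-SVP gave them, the barrier in electronic energy above the reactant at its lowest located minimum in the gas phase is 20.7 kcal/mol at B3LYP-D3(BJ)/def2-SVP, 20.9 kcal/mol at PBE0-D3(BJ)/def2-SVP, 21.0 kcal/mol at ωB97X-D/6-311+G(d,p) and 20.1 kcal/mol at ωB97M-V/def2-TZVP. Set against the level that supplied the geometries, in electronic energy in the gas phase, the change from B3LYP-D3(BJ)/def2-SVP to PBE0-D3(BJ)/def2-SVP//B3LYP-D3(BJ)/def2-SVP moves the barrier, counted from the reactant at its lowest located minimum, by 0.2 kcal/mol: the two values count as about the same. Alongside that, in electronic energy in the gas phase, the change from B3LYP-D3(BJ)/def2-SVP to ωB97X-D/6-311+G(d,p)//B3LYP-D3(BJ)/def2-SVP moves the barrier, counted from the reactant at its lowest located minimum, by 0.3 kcal/mol: the two values count as about the same.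

What remains is where the step leads, which is `Cc1cc(Cl)cn2nnnc12`, the bicyclic product with the new five-membered ring. The path has a reaction energy that comes to -4.0 kcal/mol in electronic energy between the minima at the two ends of the path at ωB97M-V/def2-TZVP//B3LYP-D3(BJ)/def2-SVP in the gas phase. Next comes a reaction energy that comes to -4.0 kcal/mol in electronic energy between the reactant and the product, each at its lowest located minimum at ωB97M-V/def2-TZVP//B3LYP-D3(BJ)/def2-SVP in the gas phase. The step also has a reaction energy that comes to 2.1 kcal/mol in electronic energy between the minima at the two ends of the path at B3LYP-D3(BJ)/def2-SVP in the gas phase. The blind forecast of -6.0 kcal/mol for the reaction energy in electronic energy between the reactant and the product, each at its lowest located minimum at ωB97M-V/def2-TZVP//B3LYP-D3(BJ)/def2-SVP in the gas phase lies 2.0 kcal/mol under the calculated value and counts as a hit.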